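In the reactant `CO[C:8]1=[CH:3][C@H:9](c2ccccc2)[S:6](=O)(=O)[CH2:2]1`, a phenyl group and one hydrogen sit on C9, which is bonded to the sulfur atom S6 and is the one stereocentre drawn, and a methoxy group sits on C8, the ring carbon next to the methylene carbon C2. The product side holds the diene `CO[C:8](/[CH:3]=[CH:9]/c1ccccc1)=[CH2:2]` and sulfur dioxide, `O=[S:6]=O`. The step drawn here, read from left to right, is a cheletropic loss of sulfur dioxide from a 3-sulfolene to a diene. The ring of the reactant has five members, one sulfur and four carbons. S6 carries two doubly bonded oxygen atoms and is bonded within the ring to C9 and to C2, while C8 and C3 share the ring double bond, and C3 bears one hydrogen. On the product side, C9-S6 and C2-S6 are gone: two bonds break, and S6 stands apart from the carbon chain with its two oxygen atoms. No new bond joins two atoms that are unbonded in the reactant; the other changes lie within the chain C2, C8, C3, C9. C9-C3 rises to a double bond, C8-C2 rises to a double bond, and C3-C8 drops to a single bond. In the diene, C8 is an inner carbon of the chain and C9 is one of its ends, the other being the methylene end C2. The double bond between C3 and C9 is drawn trans, with C8 and the phenyl group on opposite sides of it. Each reaction energy is taken between the separate, relaxed molecules of the two sides; the geometries come from B3LYP-D3(BJ)/def2-SVP and stay the same at both levels; all energies are electronic energies in the gas phase. For this step the calculation gives a reaction energy of -5.0 kcal/mol at B3LYP/def2-SVP and of 4.4 kcal/mol at B3LYP-D3(BJ)/def2-SVP; that is a shift of +9.4 kcal/mol; the reaction energy's sign turns between the two levels. Within the class, over 493 counted steps, the shift has a median of +7.6 kcal/mol, eight of ten from +6.3 kcal/mol to +10.1 kcal/mol; this step is among those counted and lies inside that span. On a further step of the class, the class's rule gives its reaction energy at B3LYP-D3(BJ)/def2-SVP as the one at B3LYP/def2-SVP plus 7.6 kcal/mol; the margin is 2.5 kcal/mol, that span's farthest reach from its median; the margin is on the shift between the two levels alone, not on how accurate either level is. For this step the rule yields -5.0 kcal/mol plus 7.6 kcal/mol, that is 2.6 kcal/mol; at B3LYP-D3(BJ)/def2-SVP the calculation gives 4.4 kcal/mol; the difference, 1.8 kcal/mol, is inside the margin. B3LYP-D3(BJ)/def2-SVP puts this step's reaction energy too low: on the same geometries ωB97M-V/def2-TZVP gives +14.2 kcal/mol.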